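In `c1coc([CH2:9][OH:4])n1.C[C:2](C(F)(F)F)=[O:5]>>c1coc([CH:9]=[O:4])n1.C[C@H:2](C(F)(F)F)[OH:5]` the bonds to make are H9-C2 and H4-O5, and the bonds to break are H9-C9 and O4-H4. The step drawn here, read from left to right, is an uncatalysed transfer of two hydrogens from an alcohol to a carbonyl group.

The alcohol is `[OH:4][CH2:9]c1ncco1`. Its ring is an oxazole of five atoms: three carbons, one oxygen and one nitrogen. One ring carbon lies between the ring oxygen and the ring nitrogen, and it carries the side chain. The other two ring carbons are neighbours, and each bears one hydrogen. In the side chain, C9 is bonded to that ring carbon, to O4, to H9 and to a second hydrogen, which stays on C9 through the step. O4 is bonded to C9 and H4.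

The ketone is `C[C:2](=[O:5])C(F)(F)F`. C2 bears a methyl group and a trifluoromethyl group and is doubly bonded to O5. The carbon of the trifluoromethyl group carries three fluorines and is joined directly to C2. Neither C2 nor O5 bears a hydrogen in this molecule. Both reactants are neutral as drawn, and the equation holds no catalyst or further molecule.

Two hydrogens change molecules: H9 leaves C9 for C2, and H4 leaves O4 for O5. C9-O4 rises to a double bond, and C2-O5 drops to a single bond. The new aldehyde `[O:4]=[CH:9]c1ncco1` has C9 bearing the ring, O4 and one hydrogen. The new alcohol `C[C@@H:2]([OH:5])C(F)(F)F` has the former H9 on C2 and the former H4 on O5, and C2, now carrying four different groups, is drawn with one configuration.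

The geometries come from B3LYP-D3(BJ)/def2-SVP; the barriers, electronic energies in the gas phase, count from the separated molecules. At B3LYP/def2-SVP this step's barrier is 25.2 kcal/mol, at B3LYP-D3(BJ)/def2-SVP 19.6 kcal/mol: a move by -5.6 kcal/mol. Of its class 123 steps are computed alike: for them that move has a median of -4.9 kcal/mol, and eight of ten lie between -6.3 kcal/mol and -3.9 kcal/mol: this step lies inside that span. The barrier at B3LYP/def2-SVP with the class's median added came within 1.4 kcal/mol of the barrier at B3LYP-D3(BJ)/def2-SVP in eight of ten or more of these steps: allow for as much on a next step of the class. For this step the sum is 20.3 kcal/mol and the barrier at B3LYP-D3(BJ)/def2-SVP 19.6 kcal/mol: 0.7 kcal/mol apart, within the allowance; with nothing added the two barriers lie 5.6 kcal/mol apart; this step is itself among the 123 steps counted. With the geometries unchanged, a better level, ωB97M-V/def2-TZVP, gives this step a barrier of 30.7 kcal/mol.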